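`c1cc(C2OCCO2)c[n:3]c1.[CH2:2]1[O:5][O:7]1`

Which bonds have to be made and broken at N3, O5, O7 and C2 in `c1cc(C2OCCO2)c[n:3]c1.[CH2:2]1[O:5][O:7]1>>c1cc(C2OCCO2)c[n+:3]([O-:5])c1.[CH2:2]=[O:7]`?

The step drawn here, read from left to right, is an oxidation of a pyridine at nitrogen to its N-oxide by a dioxirane.

The one new bond is N3-O5, and the two bonds that are gone are O5-O7 and O5-C2. O7-C2 rises to a double bond. Let us take the molecules in turn. The left side holds two of them. One is a pyridine, a six-membered ring with N3 as its only nitrogen. N3 has two ring carbons as neighbours and carries no substituent. A single ring carbon separates N3 from the carbon that bears a five-membered dioxolane ring, which has two oxygens and is joined through the carbon between them. The other is the dioxirane, a three-membered ring of C2, O5 and O7, in which C2 bears two hydrogens. The right side also holds two molecules. O5 leaves its partners C2 and O7 and passes to N3, giving the N-oxide. In it, N3 carries a formal positive charge and O5, bonded to N3 alone, a formal negative charge. The other product is formaldehyde, with C2 as its carbon and O7 as its oxygen.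

By reaction energy is meant the difference between the separate, relaxed molecules of the two sides; one set of geometries, optimised at B3LYP-D3(BJ)/def2-SVP, serves both levels; the energies are electronic, in the gas phase. At B3LYP/def2-SVP this step's reaction energy is -33.8 kcal/mol; at B3LYP-D3(BJ)/def2-SVP it is -34.7 kcal/mol: a shift of -0.9 kcal/mol. In this class, with 36 steps counted, the median shift is -0.7 kcal/mol, with eight of ten between -1.3 kcal/mol and -0.3 kcal/mol; not among those counted, this step lies inside that span. Given a further step of the class, the reaction energy at B3LYP-D3(BJ)/def2-SVP is estimated as the one at B3LYP/def2-SVP less 0.7 kcal/mol, with a margin of 0.6 kcal/mol (how far that span reaches from its median); it is the shift's spread that the margin measures: how near either level comes to the true value is another matter; 0.6 kcal/mol of margin on a median of 0.7 kcal/mol is more than half: what carries to a further step is the direction of the shift more than its size. This step by the rule: -33.8 kcal/mol less 0.7 kcal/mol comes to -34.5 kcal/mol, where B3LYP-D3(BJ)/def2-SVP gives -34.7 kcal/mol, a gap of 0.2 kcal/mol, inside the margin; the rule aside, 0.9 kcal/mol separates the value at B3LYP/def2-SVP from the value at B3LYP-D3(BJ)/def2-SVP. This step's reaction energy is better taken from ωB97M-V/def2-TZVP, which on the same geometries gives -27.7 kcal/mol.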